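Let us begin with what the forecaster could see, and what not. It saw the two structures, the list of bonds that change, the level of theory and the medium. It saw no number of the calculation.

Look at the same drawings yourself. The reactant is `N[c:9]1[nH][c:2](N)[c:4](O)[cH:6]1`, a five-membered ring with one ring nitrogen. C2 and C9 are the two carbons next to that nitrogen, and each carries an amino group. C4 carries the hydroxyl group, and C6 carries a hydrogen. The product is `N[C@:9]12N[C@@:2]1(N)[C:4](O)=[CH:6]2`. What has happened between the two drawings? The bond C2-C9 forms, across the ring. That one new bond divides the old ring into two small ones. C2, C9 and the nitrogen make a three-membered ring, while C2, C4, C6 and C9 make a four-membered ring, and the two rings share the new bond. No bond breaks as drawn.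

How did the forecaster go on from there? The forecaster reasoned that the reactant would give up the special stabilization of its planar ring. It expected the two small fused rings of the product to be costly as well. The forecaster judged that the amino groups and the hydroxyl group would help only slightly against these costs. The product should therefore lie high above the reactant, in the forecaster's view. From this the forecaster inferred that the transition state would look like the product. It expected C2-C9 to be pulled in from a nonbonded contact, but thought that it would still be longer than a finished single bond. The barrier, the forecaster argued, should stand only a little above the reaction energy.

Now to the calculation, geometry before energy. The saddle point has a single imaginary frequency of 391i cm-1, and along the path the bonds change in one stage. How close have the two carbons come? The calculation gives C2-C9 at 1.82 Å at the transition state, which you can set beside C2-C9 at 1.49 Å at the product end of the path.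

A word on terms is due here: by bond order is meant the Wiberg bond order in the IAO basis, by charge the IAO charge, at B3LYP-D3(BJ)/def2-SVP. The calculation then gives a bond order of 0.50 for C2-C9 at the transition state, and C2-C9 has covered 50% of the way to its product bond order. Around the four-membered ring it finds a bond order of 1.03 for C2-C4, a bond order of 1.66 for C4-C6 and a bond order of 0.97 for C9-C6. What about the charges on the two carbons that join? The calculation puts 0.03 e on C2 at the reactant end of the path and 0.17 e on C9. At the saddle point it puts -0.07 e on C2 at the transition state and 0.31 e on C9.

Next you need the energies, and a convention for them: what follows is electronic energy at ωB97M-V/def2-TZVP on geometries from B3LYP-D3(BJ)/def2-SVP in the gas phase wherever nothing else is named, with each barrier counted from the minimum at the reactant end of the path. How high is the product? The calculation gives a reaction energy of 67.5 kcal/mol in electronic energy between the minima at the two ends of the path at ωB97M-V/def2-TZVP//B3LYP-D3(BJ)/def2-SVP in the gas phase. How high is the saddle point, and how does the answer vary with the functional? Here on this one geometry the barrier in electronic energy above the minimum at the reactant end of the path in the gas phase comes to 83.1 kcal/mol at B3LYP-D3(BJ)/def2-SVP, 80.1 kcal/mol at M06-2X/def2-TZVP and 79.4 kcal/mol at ωB97M-V/def2-TZVP.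

That leaves the verdicts, item by item. On the height of the climb: the blind forecast of 62.0 kcal/mol for the barrier in electronic energy above the minimum at the reactant end of the path at ωB97M-V/def2-TZVP//B3LYP-D3(BJ)/def2-SVP in the gas phase came out 17.4 kcal/mol too low. On the distance between the two carbons: the blind forecast of 2.05 Å for C2-C9 at the transition state came out 0.23 Å too long. On the position of the saddle point along the path: the blind forecast that the transition state would be late does not hold: this is a central transition state.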